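Student: What happens in this step, and how high is its barrier?

Tutor: Let us read the drawing slowly: `[CH3:5][OH:4].FC(F)[C:7](C1CCCC1)=[O:3]>>[CH2:5]=[O:4].FC(F)[C@@H:7](C1CCCC1)[OH:3]`. In `[O:3]=[C:7](C(F)F)C1CCCC1` the carbonyl carbon C7 carries O3, a difluoromethyl group and a cyclopentyl ring. In `[CH3:5][OH:4]` the carbon C5 carries H5 and O4, and O4 carries H4. Compare the two sides. H5 moves from C5 to C7, and H4 moves from O4 to O3. So two bonds form, H5-C7 and H4-O3, and two break, H5-C5 and O4-H4. Meanwhile C5-O4 rises to a double bond and C7-O3 drops to a single bond.

The step drawn here, read from left to right, is an uncatalysed transfer of two hydrogens from an alcohol to a carbonyl group.

Before any calculation, what would one guess from these structures? The forecaster argued that a neutral transfer with no metal or base should carry a high barrier, since stretching two strong bonds at once should be costly. The forecaster thought the alcohol would be a poor hydride donor, and it reasoned that the barrier should stay high despite the difluoromethyl group beside C7. The forecaster pictured H4 in flight between O4 and O3 at the saddle point, so it concluded that the two bonds would change together. The transition state should be central, since the forecaster judged the step to be close to thermoneutral. A single saddle point was expected, with one stage and no separate plateau.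

Now follow the path. Energies are given in electronic energy at B3LYP-D3(BJ)/def2-SVP in the gas phase, unless something else is named, and a barrier is counted from the complex of the two partners. The bond orders are of Wiberg's kind, in the IAO basis.

Keep your eye on H5 and H4: 26% into the stretch of the path in which the bonds change, the electronic energy at B3LYP-D3(BJ)/def2-SVP in the gas phase stands at 17.5 kcal/mol above the complex of the two partners; H5-C7 is 1.70 Å long (bond order 0.11), H4-O3 is 1.49 Å long (0.16), H5-C5 is 1.12 Å long (0.83), O4-H4 is 0.99 Å long (0.71).

Where does the transition state lie? The transition state comes at 47% of the stretch of the path in which the bonds change. The blind forecast that the transition state would be central holds: the four forming and breaking bonds have made 51% of their change in bond order at the transition state, on average: by that measure (under 40% early, over 60% late) it is central; where it lies on the way, in per cent of the stretch, is another measure.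

How high does the saddle point stand? The calculation gives a barrier in electronic energy above the complex of the two partners at ωB97M-V/def2-TZVP//B3LYP-D3(BJ)/def2-SVP in the gas phase that comes to 35.3 kcal/mol. Beside it stands a barrier in electronic energy above the complex of the two partners at B3LYP-D3(BJ)/def2-SVP in the gas phase that comes to 30.3 kcal/mol. The blind forecast of 38.0 kcal/mol for the barrier in electronic energy above the complex of the two partners at B3LYP-D3(BJ)/def2-SVP in the gas phase was 7.7 kcal/mol too high.

How do H5-C7 and H4-O3 stand against H5-C5 and O4-H4 at the saddle point? H5-C7, H4-O3, H5-C5 and O4-H4 are about equally far along at the transition state. On the sequence, the blind forecast that the two bonds would change together along the path is left without a verdict here. The forecast that the path would run in one stage holds: along the path the bonds change in one stage.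

Turn next to C5 and O4: 96% into the stretch of the path in which the bonds change, the electronic energy at B3LYP-D3(BJ)/def2-SVP in the gas phase stands at 14.8 kcal/mol above the complex of the two partners; H5-C7 is 1.11 Å long (bond order 0.85), H4-O3 is 0.98 Å long (0.78), H5-C5 is 1.81 Å long (0.08), O4-H4 is 1.73 Å long (0.09).

At 96% of that stretch the path is not yet at its end: the energy there lies 8.5 kcal/mol above the minimum at the product end of the path. The calculation finds a 6.3 kcal/mol reaction energy in electronic energy between the minima at the two ends of the path at B3LYP-D3(BJ)/def2-SVP in the gas phase. At this level, and between these minima, the step is more uphill than the forecaster's guess of close to thermoneutral.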